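The bonds that have to be made and broken are named by the atom labels of the drawn reaction, `[N-:6]=[N+:4]=[O:8].C[C:7]#[C:9]Cc1ccccc1>>C[c:7]1[o:8][n:4][n:6][c:9]1Cc1ccccc1`. As drawn, from left to right, this step is a 1,3-dipolar cycloaddition of nitrous oxide to an alkyne. On the left stand two molecules. Nitrous oxide, `[N-:6]=[N+:4]=[O:8]`, is a chain of three atoms, N6, N4 and O8, with a formal negative charge on the terminal N6 and a formal positive charge on the central N4; O8, at the other end of the chain, carries no formal charge as drawn. The alkyne `C[C:7]#[C:9]Cc1ccccc1` has its triple bond between C7 and C9. C7 carries a methyl group, and C9 carries a benzyl group, a methylene linked to a phenyl ring. On the right stands one neutral molecule, `C[c:7]1[o:8][n:4][n:6][c:9]1Cc1ccccc1`, an oxadiazole with a five-membered ring. Two bonds are new on the product side: O8-C7 forms between the oxygen end of nitrous oxide and the methyl-bearing carbon, and N6-C9 forms between the nitrogen end and the benzyl-bearing carbon. No bond between labelled atoms is gone as drawn. O8-N4 and N4-N6, each drawn double in nitrous oxide, and C7-C9, drawn triple in the alkyne, stand in the product as bonds of the ring. The formal charges on N6 and N4 are absent from the product. Both reaction energies are differences between the separate, relaxed molecules of the two sides, product side less reactant side; geometries, harmonic frequencies and energies are all computed at B3LYP-D3(BJ)/def2-SVP in the gas phase; in this class two molecules become one; 298.15 K, every species an ideal gas at 1 atm. This step's reaction energy is -46.0 kcal/mol in electronic energy and -30.4 kcal/mol in free energy: a correction of +15.6 kcal/mol. +13.6 kcal/mol is the entropy term by itself: two freely moving molecules have become one, which trades translation and rotation for vibration; the remaining +2.0 kcal/mol of the correction comes from zero-point energy and thermal enthalpy. Whatever the class, over 22,021 computed steps in which two molecules become one, the largest with 28 non-hydrogen atoms, the median correction is +18.1 kcal/mol, four in five from +16.1 kcal/mol to +19.7 kcal/mol; without a class to go by, the estimate is the electronic reaction energy plus 18.1 kcal/mol, give or take 2.0 kcal/mol. That count is mostly of cycloadditions, though, and a whole class of any kind can lie outside its margin, often at about 15 kcal/mol. Set apart as this class, 56 counted steps show a median correction of +15.6 kcal/mol, with +14.5 kcal/mol to +16.6 kcal/mol for four in five; the step told here stands inside that range. For a further step of the class: add 15.6 kcal/mol to its electronic reaction energy to obtain the one in free energy; margin 1.1 kcal/mol, as far as that range reaches from the median; a margin here is on the correction alone, not on the reaction energy's own accuracy. On this step, by the count of molecules alone, -46.0 kcal/mol plus 18.1 kcal/mol gives -27.9 kcal/mol, 2.5 kcal/mol from the computed -30.4 kcal/mol: outside the count's margin of 2.0 kcal/mol. The class's rule on this step: -46.0 kcal/mol plus 15.6 kcal/mol gives -30.4 kcal/mol, which is the computed value to the tenth; of the two the class's rule lands nearer.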